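What could the forecaster see, and what not? It had the drawn structures, the bonds that change and the level to be used; it had no number from any calculation. So the first thing to establish is what those structures show. The step is `Cc1ccc([C@@H:9]([CH2:7][SiH2:5]C)[F:6])cc1>>C[SiH2:5][F:6].Cc1ccc([CH:9]=[CH2:7])cc1`. As drawn, from left to right, this step is a four-centre beta-elimination of a 2-substituted ethylsilane.

In the reactant, C9 carries F6, the para-methylphenyl ring and C7, while C7 carries Si5, and Si5 carries a methyl group and two hydrogens. Si5-F6 forms, Si5-C7 breaks and C9-F6 breaks. C7-C9 rises to a double bond. The products hold the fluorine on silicon in `C[SiH2]F` and the new double bond in `C=Cc1ccc(C)cc1`. Nothing in these drawings says how high the climb is, or where along the path the saddle point lies. Those answers had to be reasoned out.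

The forecaster reasoned that the fluorine on C9 would swing over to the silicon on C7. It reasoned that the carbon-fluorine bond would have to stretch before silicon could bind the fluorine well. The forecaster thought that this strong bond would push the barrier up. It reasoned that the aryl ring on C9 would spread any positive charge there and would hold the barrier down. The forecaster argued that the strong silicon-fluorine bond would drive the step. It guessed one distance for each of the two bonds to fluorine and one figure for the barrier. It concluded that the transition state would be central overall.

Each of those claims needs a number. To begin with, is there a single saddle point between the two sides at all? The optimised structure has a single imaginary frequency of 414i cm-1. The path runs in one stage.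

Now the geometry of that saddle point, one bond at a time. What length does C9-F6 have there? The calculation starts from C9-F6 measuring 1.40 Å at the reactant end of the path and arrives at C9-F6 measuring 1.95 Å at the transition state. The forecast of 2.05 Å for C9-F6 came out 0.10 Å too long, which counts as a hit. What of the contact between silicon and fluorine? The path ends with Si5-F6 measuring 1.64 Å at the product end of the path and passes through Si5-F6 measuring 1.90 Å at the transition state. The forecast of 1.95 Å for Si5-F6 came out 0.05 Å too long, which counts as a hit. And the bond that silicon gives up? It goes from Si5-C7 measuring 1.91 Å at the reactant end of the path to Si5-C7 measuring 2.06 Å at the transition state.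

Lengths of three different bonds leave a further question open, and a second measure is needed to answer it. By bond order is meant the Wiberg bond order in the IAO basis, by charge the IAO charge, at B3LYP-D3(BJ)/def2-SVP. What does each bond look like on that measure at the saddle point? The three bonds drawn to change come as C9-F6 with a bond order of 0.28 at the transition state, Si5-F6 with a bond order of 0.33 and Si5-C7 with a bond order of 0.58. Beside them stands C7-C9 with a bond order of 1.27.

What of the charges on the two atoms that meet? Fluorine shows F6 with a charge of -0.33 e at the reactant end of the path and F6 with a charge of -0.53 e at the transition state. Silicon shows Si5 with a charge of 0.78 e at the reactant end of the path and Si5 with a charge of 0.94 e at the transition state.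

Which motion carries the molecule across the saddle point? C9-F6 makes up 60% of the stretching of the three forming and breaking bonds in the imaginary mode, Si5-F6 makes up 24% of the stretching of the three forming and breaking bonds in the imaginary mode and Si5-C7 makes up 16% of the stretching of the three forming and breaking bonds in the imaginary mode.

How far has each bond come? C9-F6 stands at 68% of its change in bond order at the transition state. Si5-F6 stands at 48% of its change in bond order. Si5-C7 stands at 35% of its change in bond order. At the transition state, Si5-C7 is less advanced than C9-F6. The three forming and breaking bonds have made 50% of their change in bond order on average at the transition state. The blind forecast that the transition state would be central holds: this is a central transition state.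

That leaves the energy. The level is ωB97M-V/def2-TZVP//B3LYP-D3(BJ)/def2-SVP in the gas phase, the energies are given in electronic energy and a barrier is counted from the reactant at its lowest located minimum, unless something else is named. Does the step pay for itself? Across the two sides the calculation gives a -15.9 kcal/mol reaction energy in electronic energy between the separate, relaxed molecules of the two sides at ωB97M-V/def2-TZVP//B3LYP-D3(BJ)/def2-SVP in the gas phase. How high is the climb, and does the answer rest on one functional alone? On the geometries optimised at B3LYP-D3(BJ)/def2-SVP, the saddle point's and those of the minima on both sides, the barrier in electronic energy above the reactant at its lowest located minimum in the gas phase comes to 31.3 kcal/mol at B3LYP-D3(BJ)/def2-SVP, 30.0 kcal/mol at B3LYP-D3(BJ)/6-31G(d), 33.9 kcal/mol at PBE0-D3(BJ)/def2-SVP, 32.1 kcal/mol at ωB97X-D/def2-TZVP and 30.0 kcal/mol at ωB97M-V/def2-TZVP. The blind forecast of 27.0 kcal/mol for the barrier in electronic energy above the reactant at its lowest located minimum at ωB97M-V/def2-TZVP//B3LYP-D3(BJ)/def2-SVP in the gas phase came out 3.0 kcal/mol too low.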